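A: From `C[C:4]#[N+:5][CH-:9]/[C:2](C)=[N:6]/C1CCCC1>>C[c:4]1[n:5][cH:9][c:2](C)[n:6]1C1CCCC1`, the one bond to make is C4-N6, and no bond has to break.

B: What else has to change along the chain?

A: In a Kekulé drawing of the product, C9-C2 rises to a double bond and C2-N6 drops to a single bond. C4-N5 is drawn as a triple bond on the left and stands in the ring on the right. The imidazole ring of the product has five atoms. The step drawn here, read from left to right, is a ring closure of a C-imidoyl nitrile ylide to an imidazole.

B: What sits on the atoms that take part?

A: C4 carries a methyl group, C2 a second methyl group, N6 a cyclopentyl group and C9 a hydrogen. N5 bears the formal positive charge, C9 the formal negative one.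

B: Then the open questions are geometric. What separates N6 from C4 at the saddle point, and what does the closed ring bring them to?

A: The optimised saddle point has C4-N6 at 2.67 Å at the transition state, and the ring then has C4-N6 at 1.38 Å at the product end of the path.

B: How much of the new bond exists at that saddle point?

A: Here the bond orders are of Wiberg's kind, in the IAO basis and the charges are IAO charges, at B3LYP-D3(BJ)/def2-SVP. C4-N6 has covered 7% of the way to its product bond order at the transition state, with a C4-N6 bond order of 0.16.

B: And the bonds along the chain?

A: The same structure carries a C9-C2 bond order of 1.14, a C4-N5 bond order of 2.08 and a C2-N6 bond order of 1.72.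

B: Where does that place it on the path?

A: The saddle point is early.

B: Do C4 and N6 change their charges on the way there?

A: Start from C4 with a charge of 0.03 e at the reactant end of the path beside N6 with a charge of -0.35 e. Next comes C4 with a charge of 0.07 e at the transition state beside N6 with a charge of -0.34 e.

B: How high is the barrier, and does the answer depend on the functional?

A: The convention is this: unless something else is named, an energy here is an electronic energy at ωB97M-V/def2-TZVP on geometries from B3LYP-D3(BJ)/def2-SVP in the gas phase, and a barrier is counted from the minimum at the reactant end of the path. In the calculation, on the geometries optimised at B3LYP-D3(BJ)/def2-SVP, the saddle point's and those of the minima on both sides, the barrier in electronic energy above the minimum at the reactant end of the path in the gas phase comes to 1.3 kcal/mol at B3LYP-D3(BJ)/def2-SVP, 2.2 kcal/mol at M06-2X/def2-TZVP, 1.5 kcal/mol at PBE0-D3(BJ)/def2-TZVP, 1.3 kcal/mol at ωB97X-D/def2-TZVP and 0.9 kcal/mol at ωB97M-V/def2-TZVP.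

B: Does a polar continuum around the molecule move it?

A: As computed, going from the gas phase to a conductor-like polarizable continuum model of acetonitrile at B3LYP-D3(BJ)/def2-SVP, in electronic energy, moves the barrier, counted from the reactant at its lowest located minimum, by 0.9 kcal/mol, which counts as about the same.

B: Where does the step end?

A: The ring closure ends with a reaction energy of -65.6 kcal/mol in electronic energy between the minima at the two ends of the path at ωB97M-V/def2-TZVP//B3LYP-D3(BJ)/def2-SVP in the gas phase in the calculation.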